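The reaction as drawn: `CC[C@@H](C)/[C:6](C)=[NH+:2]\[O-:9]>>CCC(C)[C:6]1(C)[O:9][NH:2]1`.

The forecaster thought at once of a closure. O9 should swing over from N2 and bond to C6. The drawing settles what has to change. C6 carries a methyl group and a secondary alkyl group and is double-bonded to N2. N2 carries one hydrogen and a formal positive charge, and O9 carries a formal negative charge. C6-O9 is the one new bond, and C6-N2 drops to a single bond. Nothing breaks as drawn. The formal charges are gone in the drawn product, a ring of three atoms: C6, N2 and O9.

How costly should that closure be? The forecaster reasoned that O9 would have to travel a long way across the nitrogen. It argued that the angle at N2 would have to collapse. The forecaster reasoned that closing so small a ring and giving up the conjugation of the open form would both be costly. It expected the two alkyl groups on C6 to add a little to that cost, since they would favour keeping the open arrangement flat. The forecaster concluded with one figure for the barrier.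

Where should the saddle point lie? The forecaster expected the ring to sit above the open form in energy. It reasoned that the saddle point should therefore look more like the ring than the open form. It reasoned that closures of this kind should reach the saddle with the new bond still stretched. The forecaster expected C6-O9 to stand there between its final ring length and its starting separation. The forecaster judged the transition state central.

How high is the climb, then? Energies are given in electronic energy at ωB97M-V/def2-TZVP//B3LYP-D3(BJ)/def2-SVP in the gas phase, unless something else is named, and a barrier is counted from the minimum at the reactant end of the path. Keeping the structures of the saddle point and of the minima on both sides as B3LYP-D3(BJ)/def2-SVP gave them, the barrier in electronic energy above the minimum at the reactant end of the path in the gas phase is 51.7 kcal/mol at B3LYP-D3(BJ)/def2-SVP, 50.3 kcal/mol at M06-2X/def2-TZVP and 47.4 kcal/mol at ωB97M-V/def2-TZVP. The blind forecast of 36.0 kcal/mol for the barrier in electronic energy above the minimum at the reactant end of the path at ωB97M-V/def2-TZVP//B3LYP-D3(BJ)/def2-SVP in the gas phase was 11.4 kcal/mol too low.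

What separates the two ends of the path? The energy balance of the closure comes to a 4.2 kcal/mol reaction energy in electronic energy between the minima at the two ends of the path at ωB97M-V/def2-TZVP//B3LYP-D3(BJ)/def2-SVP in the gas phase.

What kind of path leads over that barrier? The path runs in one stage, across a saddle point with a single imaginary frequency of 693i cm-1.

What of the new bond? It finishes with a C6-O9 distance of 1.40 Å at the product end of the path, and on the way the path passes through a C6-O9 distance of 2.02 Å at the transition state. The forecast of 1.90 Å for C6-O9 was 0.12 Å too short, which counts as a hit.

That leaves the look of the saddle point. By bond order is meant the Wiberg bond order in the IAO basis, by charge the IAO charge, at B3LYP-D3(BJ)/def2-SVP. The carbon of the new bond shows C6 with a charge of 0.07 e at the reactant end of the path and then C6 with a charge of 0.32 e at the transition state. On the oxygen side the pair is O9 with a charge of -0.52 e at the reactant end of the path and then O9 with a charge of -0.55 e at the transition state. The three bonds in question stand at a C6-O9 bond order of 0.41, a C6-N2 bond order of 1.32 and an N2-O9 bond order of 1.02. C6-O9 has covered 12% of the way to its product bond order. The blind forecast that the transition state would be central does not hold: the saddle point is early.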